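What can be read off `C/[N:7]=[N:4]/[C:9](=O)[NH2:6]` before anything is known about energies? N7 bears a methyl group and is doubly bonded to N4. N4 is joined to the carbonyl carbon C9, and C9 carries an oxygen atom and the amino nitrogen N6. In the product `C[N:7]([N:4]=[C:9]=O)[NH2:6]` the amino group sits on N7, beside the methyl group, and C9 keeps only N4 and the oxygen atom. So N6-N7 forms and C9-N6 breaks. On paper N4-N7 drops to a single bond and C9-N4 rises to a double bond. The reacting atoms N6, C9, N4 and N7 close a ring of four atoms at the transition state.

What would one say from the drawing alone? The forecaster reasoned that the lone pair on N6 could begin to reach N7 while C9 still carried the amino group. It therefore expected N6-N7 to change before C9-N6. The forecaster thought that ring closure and cleavage would both be well along at the saddle point, so the transition state should be central. It expected a single stage with one saddle point. For the barrier, the forecaster weighed the four-membered arrangement and the amide bond to C9 against the isocyanate that would result.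

Two conventions have to be fixed before any number can be trusted. On energies, what follows is electronic energy at B3LYP-D3(BJ)/def2-SVP in the gas phase wherever nothing else is named, with each barrier counted from the minimum at the reactant end of the path. On bonding, by bond order is meant the Wiberg bond order in the IAO basis.

Where do N6 and N7 stand near the start of the stretch, and what has been paid there? According to the computed path, 24% into the stretch of the path in which the bonds change, the electronic energy at B3LYP-D3(BJ)/def2-SVP in the gas phase stands at 45.7 kcal/mol above the minimum at the reactant end of the path; N6-N7 is 2.22 Å long (bond order 0.13), C9-N6 is 1.45 Å long (1.03).

How high is the top? The path's own summit is a barrier in electronic energy above the minimum at the reactant end of the path at B3LYP-D3(BJ)/def2-SVP in the gas phase that comes to 66.6 kcal/mol. A second energy on the same geometry yields a barrier in electronic energy above the minimum at the reactant end of the path at ωB97M-V/def2-TZVP//B3LYP-D3(BJ)/def2-SVP in the gas phase that comes to 68.8 kcal/mol. Set against the summit, the blind forecast of 42.0 kcal/mol for the barrier in electronic energy above the minimum at the reactant end of the path at B3LYP-D3(BJ)/def2-SVP in the gas phase lies 24.6 kcal/mol under the calculated value.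

Where along the stretch does that summit lie? In the calculation, the transition state comes at 54% of the stretch of the path in which the bonds change. The blind forecast that the transition state would be central holds: judged by how far the bond changes have come, the transition state is central.

What remains of the link between C9 and the amino nitrogen on the far side of the summit? That is the thing to look at next, along with the distance between the two nitrogen atoms. Beyond the top, 74% into the stretch of the path in which the bonds change, the electronic energy at B3LYP-D3(BJ)/def2-SVP in the gas phase stands at 53.5 kcal/mol above the minimum at the reactant end of the path; N6-N7 is 1.54 Å long (bond order 0.95), C9-N6 is 1.72 Å long (0.52).

Is there any second feature on the way from one end to the other? As to the profile, the blind forecast that the path would run in one stage holds: the path has a single stage.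

Where on the stretch does each of these links reach its midpoint? For the new bond, N6-N7 is half changed at 50% of the stretch of the path in which the bonds change. For the old one, C9-N6 is half changed at 66% of that stretch. Turning to the sequence: the blind forecast that N6-N7 would change before C9-N6 along the path has the numbers leaning in its favour: they put N6-N7 ahead, though not by enough on every measure for a firm call.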